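On seeing the structures, the forecaster thought of a fragmentation that would run in one motion through a cyclic array of six atoms. The starting material is `C/C=C/C(O)O`, written with labels as `C/[CH:3]=[CH:5]/[CH:9](O)[OH:6]`. It carries two hydroxyl groups on C9, and C9 is joined to the alkene carbon C5, whose partner C3 bears a methyl group and the hydrogen H3. The products as drawn are `[O:6]=[CH:9]O`, `[CH:5]#[C:3]C` and `[H][H]`. To get there, C3-H3 breaks, O6-H6 breaks and C9-C5 breaks, while H6-H3 forms. In the drawn structures C5-C3 goes from a double bond to a triple bond, and C9-O6 rises to a double bond.

The forecaster reasoned that an elimination of this type should be expensive. In the forecaster's view, the three bonds given up would be only partly repaid by the new bond between the two hydrogens and the two new pi bonds. It reasoned further that the growing triple bond would push C3 and C5 toward linearity while the skeleton was still bent. The second hydroxyl group on C9 and the methyl group on C3 were expected to help somewhat, and the forecaster judged that neither would change the outcome. From this the forecaster concluded that the barrier should sit above that of an ordinary retro-ene step. The forecaster assumed that the products would lie above the reactant in energy, and it reasoned that the transition state should therefore look like them. The bond from C3 to H3 was expected to be considerably stretched there. The bond between H6 and H3 was expected to stand only slightly beyond its value in the free molecule.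

The calculated path is taken up now, beginning with its geometry. At the saddle point the reacting atoms form a ring of six atoms, and the path has a single stage. The bond between carbon and hydrogen comes up for inspection at this point. The optimised reactant has a C3-H3 distance of 1.10 Å at the reactant end of the path, and the saddle point has a C3-H3 distance of 1.63 Å at the transition state. The forecast of 1.55 Å for C3-H3 came out 0.08 Å too short, which counts as a hit. The new bond between the two hydrogens has an H6-H3 distance of 0.88 Å, to be set beside an H6-H3 distance of 0.76 Å at the product end of the path. As to this length, the blind forecast of 0.92 Å for H6-H3 at the transition state came out 0.04 Å too long, which counts as a hit. Two further bonds of the ring are given up. For the hydroxyl group the structures show an O6-H6 distance of 0.97 Å at the reactant end of the path and an O6-H6 distance of 1.42 Å at the transition state. The link between the two carbon fragments has a C9-C5 distance of 1.51 Å at the reactant end of the path and a C9-C5 distance of 2.12 Å at the transition state.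

Lengths alone leave open how much bonding remains in each contact. For what comes next, the bond orders are of Wiberg's kind, in the IAO basis and the charges are IAO charges, at B3LYP-D3(BJ)/def2-SVP. The analysis finds C3-H3 with a bond order of 0.25 at the transition state and O6-H6 with a bond order of 0.27, and C3-H3 and O6-H6 are about equally far along at the transition state. Along the whole course, along the path C3-H3 and O6-H6 change together. The other two contacts appear as C9-C5 with a bond order of 0.36 at the transition state and H6-H3 with a bond order of 0.60. The two bonds that only change their order appear as C5-C3 with a bond order of 2.45 and C9-O6 with a bond order of 1.49. The two hydrogens can also be followed by their charges. H3 carries a charge of 0.13 e on H3 at the reactant end of the path and a charge of -0.07 e on H3 at the transition state. H6 carries a charge of 0.33 e on H6 at the reactant end of the path and a charge of 0.15 e on H6 at the transition state. Over the ring as a whole, the four forming and breaking bonds have made 66% of their change in bond order on average. This brings up the position of the saddle point on the path: the blind forecast that the transition state would be late holds: this is a late transition state.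

What remains is the energy. By way of convention, energies are given in electronic energy at M06-2X/def2-TZVP//B3LYP-D3(BJ)/def2-SVP in the gas phase, unless something else is named, and a barrier is counted from the minimum at the reactant end of the path. The two ends of the path are separated by a reaction energy in electronic energy between the minima at the two ends of the path at M06-2X/def2-TZVP//B3LYP-D3(BJ)/def2-SVP in the gas phase that comes to 39.5 kcal/mol. For the climb to the saddle point the calculation gives a barrier in electronic energy above the minimum at the reactant end of the path at M06-2X/def2-TZVP//B3LYP-D3(BJ)/def2-SVP in the gas phase that comes to 92.3 kcal/mol. The blind forecast of 68.0 kcal/mol for the barrier in electronic energy above the minimum at the reactant end of the path at M06-2X/def2-TZVP//B3LYP-D3(BJ)/def2-SVP in the gas phase came out 24.3 kcal/mol too low.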